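`O=[C:6]1[CH:4]=[C:5](Cl)[C@H:3]1c1ccco1`

The step as drawn, with a furan ring on C3 and a chlorine on C5, is `O=[C:6]1[CH:4]=[C:5](Cl)[C@H:3]1c1ccco1>>O=[C:6]=[CH:4]/[C:5](Cl)=[CH:3]\c1ccco1`. The step drawn here, read from left to right, is an electrocyclic ring opening of a cyclobutenone to a vinylketene.

Which atoms make up the ring of the reactant? It has four members, all carbon, and they run round it as C6, C4, C5 and C3, with C3 bonded back to C6. C6 carries the carbonyl oxygen. C4 bears one hydrogen and is double-bonded to C5. C5 bears the chlorine. C3 bears one hydrogen and the furan ring, joined through the furan carbon next to the furan oxygen, and C3 is the stereocentre of the molecule as drawn.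

What stands beside the carbonyl carbon? C6 has two ring neighbours, C4 and C3. The carbon that bears the furan ring is therefore joined directly to the carbonyl carbon, and the chlorine stands on the ring atom across from C6.

Which bond is lost? C6-C3 breaks. It is the one bond that breaks, no bond forms in the step as drawn, and the ring opens there.

Which bonds change their order? C6-C4 rises to a double bond. C5-C3 rises to a double bond. C4-C5 drops to a single bond. The furan ring and the bond to chlorine are drawn alike on both sides of the arrow.

What does the open-chain product hold that the reactant lacks? It holds a ketene at C6, with the oxygen and C4 both double-bonded to that carbon, and a new carbon-carbon double bond that links the chlorine-bearing C5 to C3, the carbon with the furan ring.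

In this class one molecule passes through the saddle point; level, geometries and harmonic frequencies: B3LYP-D3(BJ)/def2-SVP, gas phase; both barriers count from the minimum at the reactant end of the path. Added here is the change in zero-point energy, the energy that a molecule's vibrations keep even at absolute zero. 22.4 kcal/mol in electronic energy, 20.7 kcal/mol with zero-point energy: a correction of -1.7 kcal/mol. 96 reactions of the class are counted: their median correction is -1.6 kcal/mol, and four of five run from -1.8 kcal/mol to -1.4 kcal/mol. A margin of 0.2 kcal/mol around the electronic barrier less 1.6 kcal/mol took in at least four in five of these reactions: keep it for a further reaction. Here: 20.8 kcal/mol with the median correction, 20.7 kcal/mol by the calculation: 0.1 kcal/mol apart, inside the margin.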